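Question: what does the barrier for the loss of sulfur dioxide from `O=[S:9]1(=O)[CH2:1][CH:5]=[CH:2][C@H:8]1c1ccc(Cl)cc1` come to at six levels of theory, and what does each level do to it?

The five-membered ring of `O=[S:9]1(=O)[CH2:1][CH:5]=[CH:2][C@H:8]1c1ccc(Cl)cc1` contains a sulfur atom, S9, that carries two oxo groups and is bonded to C1 and C8. C1 is a methylene carbon. C8 carries one hydrogen and the chlorophenyl group. The ring double bond lies between C5 and C2, so each ring carbon bonded to sulfur stands next to one end of it. The products are `O=[S:9]=O` and the diene `[CH2:1]=[CH:5]/[CH:2]=[CH:8]/c1ccc(Cl)cc1`, with the chlorophenyl group on C8. Reading across the reaction, two bonds break, C1-S9 and C8-S9. C1-C5 rises to a double bond, C2-C8 rises to a double bond, and C5-C2 drops to a single bond.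

The saddle point of this step and the minima on both sides were optimised at B3LYP-D3(BJ)/def2-SVP in the gas phase; each other level is a single point on those geometries. How high is the barrier at each level, and what does going to each level do to it? What is the reaction energy at each level?

Unless something else is named, an energy here is an electronic energy at B3LYP-D3(BJ)/def2-SVP in the gas phase, and a barrier is counted from the reactant at its lowest located minimum.

Begin with the level that differs from the geometry's own in its basis set alone: set against B3LYP-D3(BJ)/def2-SVP, B3LYP-D3(BJ)/6-31G(d)//B3LYP-D3(BJ)/def2-SVP raises the barrier, counted from the reactant at its lowest located minimum, by 2.2 kcal/mol, both in electronic energy in the gas phase. Next come two levels that share a second functional and differ from each other in basis set. For the first of them, set against B3LYP-D3(BJ)/def2-SVP, M06-2X/6-311+G(d,p)//B3LYP-D3(BJ)/def2-SVP raises the barrier, counted from the reactant at its lowest located minimum, by 8.3 kcal/mol, both in electronic energy in the gas phase. For the second, set against B3LYP-D3(BJ)/def2-SVP, M06-2X/6-31G(d)//B3LYP-D3(BJ)/def2-SVP raises the barrier, counted from the reactant at its lowest located minimum, by 10.1 kcal/mol, both in electronic energy in the gas phase. Two levels remain, each with a functional of its own. With the first of these, set against B3LYP-D3(BJ)/def2-SVP, ωB97M-V/def2-TZVP//B3LYP-D3(BJ)/def2-SVP raises the barrier, counted from the reactant at its lowest located minimum, by 13.8 kcal/mol, both in electronic energy in the gas phase. With the other, set against B3LYP-D3(BJ)/def2-SVP, ωB97X-D/6-311+G(d,p)//B3LYP-D3(BJ)/def2-SVP raises the barrier, counted from the reactant at its lowest located minimum, by 9.0 kcal/mol, both in electronic energy in the gas phase.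

Now the barriers themselves, in the same order of levels. The calculation has it that on the geometries optimised at B3LYP-D3(BJ)/def2-SVP, the saddle point's and those of the minima on both sides, the barrier in electronic energy above the reactant at its lowest located minimum in the gas phase comes to 15.6 kcal/mol at B3LYP-D3(BJ)/def2-SVP, 17.8 kcal/mol at B3LYP-D3(BJ)/6-31G(d), 23.9 kcal/mol at M06-2X/6-311+G(d,p), 25.7 kcal/mol at M06-2X/6-31G(d), 29.4 kcal/mol at ωB97M-V/def2-TZVP and 24.7 kcal/mol at ωB97X-D/6-311+G(d,p).

Now the reaction energies, again level by level. The step from `O=S1(=O)CC=C[C@H]1c1ccc(Cl)cc1` to `O=S=O` and `C=C/C=C/c1ccc(Cl)cc1` comes with a reaction energy of 3.4 kcal/mol in electronic energy between the separate, relaxed molecules of the two sides at B3LYP-D3(BJ)/def2-SVP in the gas phase. The level with the other basis set gives a reaction energy of 6.7 kcal/mol in electronic energy between the separate, relaxed molecules of the two sides at B3LYP-D3(BJ)/6-31G(d)//B3LYP-D3(BJ)/def2-SVP in the gas phase. Of the pair that shares the second functional, the first gives a reaction energy of 10.1 kcal/mol in electronic energy between the separate, relaxed molecules of the two sides at M06-2X/6-311+G(d,p)//B3LYP-D3(BJ)/def2-SVP in the gas phase. Its partner gives a reaction energy of 11.4 kcal/mol in electronic energy between the separate, relaxed molecules of the two sides at M06-2X/6-31G(d)//B3LYP-D3(BJ)/def2-SVP in the gas phase. Next stands a reaction energy of 13.6 kcal/mol in electronic energy between the separate, relaxed molecules of the two sides at ωB97M-V/def2-TZVP//B3LYP-D3(BJ)/def2-SVP in the gas phase. The final level comes to a reaction energy of 8.4 kcal/mol in electronic energy between the separate, relaxed molecules of the two sides at ωB97X-D/6-311+G(d,p)//B3LYP-D3(BJ)/def2-SVP in the gas phase.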